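How close does a forecast get to this step when it rests on the structures alone?

Start with what the forecaster had in front of it: the structures of the two molecules, the bonds that change, the level of theory, the medium and the question put to it. It had no number from the calculation, so no energy, no distance and no bond order. The step it looked at is `CS(=O)(=O)[N:2]=[N+:4]=[N-:1].CC(=O)N[C:9](C)=[CH2:3]>>CC(=O)N[C@:9]1(C)[N:1]=[N:4][N:2](S(C)(=O)=O)[CH2:3]1`. The step drawn here, read from left to right, is a 1,3-dipolar cycloaddition of an azide to an alkene. Partner A is `CS(=O)(=O)[N:2]=[N+:4]=[N-:1]`, which bears N1, N2 and N4, and partner B is `[CH2:3]=[C:9](C)NC(C)=O`, which bears C3 and C9.

Read the drawing with me before any reasoning begins. In partner A the three nitrogens form a chain, N2, N4, N1, and the methylsulfonyl group sits on N2, with N1 at the free end. In partner B the double bond joins C3, a methylene end, to C9, and C9 also carries a methyl group and the nitrogen of the acetamido group. Two bonds form, N2-C3 and N1-C9, so a ring of five atoms closes: C9, N1, N4, N2 and C3.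

Now follow the forecaster's line of thought. The forecaster reasoned that the sulfonyl group on N2 pulled density out of the azide. It reasoned that the acetamido group on C9 pushed density into the alkene and made C3 the nucleophilic end. The forecaster expected donation from C3 into N2 to be the main interaction. The N2-C3 distance at the transition state should be the tighter of the two, and the N1-C9 distance should stay long. The forecaster reasoned that a strong donor and a strong acceptor gave a small frontier-orbital gap. That small gap should keep the barrier down. The forecaster expected an early transition state with the ring still open.

With that in mind, we can turn to the calculation, and to energy before geometry: unless something else is named, an energy here is an electronic energy at ωB97M-V/def2-TZVP on geometries from B3LYP-D3(BJ)/def2-SVP in the gas phase and a barrier is counted from the complex of the two partners. For this step it gives a barrier of 27.8 kcal/mol above the complex of the two partners, in electronic energy at ωB97M-V/def2-TZVP//B3LYP-D3(BJ)/def2-SVP in the gas phase. The blind forecast of 14.0 kcal/mol for the barrier in electronic energy above the complex of the two partners at ωB97M-V/def2-TZVP//B3LYP-D3(BJ)/def2-SVP in the gas phase was 13.8 kcal/mol too low. The step as a whole comes out with a reaction energy of -24.6 kcal/mol between the minima at the two ends of the path, in electronic energy at ωB97M-V/def2-TZVP//B3LYP-D3(BJ)/def2-SVP in the gas phase. The frontier orbitals of the two partners come next. The gap from the HOMO of partner B to the LUMO of partner A at B3LYP-D3(BJ)/def2-SVP, 4.0 eV, is smaller than the gap from the HOMO of partner A to the LUMO of partner B at B3LYP-D3(BJ)/def2-SVP, 8.1 eV.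

Now the geometry of the saddle point, one forming bond at a time. The optimised structure has an N2-C3 distance of 2.11 Å at the transition state. The forecast of 2.05 Å for N2-C3 was 0.06 Å too short, which counts as a hit. Across the other end of the ring, the same structure has an N1-C9 distance of 2.24 Å. The forecast of 2.55 Å for N1-C9 was 0.31 Å too long. For scale, the path ends with an N2-C3 distance of 1.46 Å at the product end of the path and an N1-C9 distance of 1.51 Å.

How far have the bonds come at that point? A distance alone leaves this open, so we need one more measure. By bond order is meant the Wiberg bond order in the IAO basis, by charge the IAO charge, at B3LYP-D3(BJ)/def2-SVP. The new bonds show N2-C3 with a bond order of 0.34 at the transition state and N1-C9 with a bond order of 0.30. Inside the partners, the calculation has N2-N4 with a bond order of 1.38, C3-C9 with a bond order of 1.48 and N4-N1 with a bond order of 2.11. Between the two molecules, partner B has given up 0.14 e of charge at the transition state. The path has a single stage, and the calculation assigns it a synchronicity of 0.96 at the transition state. Measured on the scale of the whole change, N2-C3 stands at 35% of its change in bond order at the transition state, and N1-C9 stands at 32% of its change in bond order. On average the two forming bonds stand at 33% of their change in bond order. The blind forecast that the transition state would be early holds: this is an early transition state.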